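`C[C@H]1[N:7](C)[C:4]1(C)[CH3:5]`

Two bonds have to change in this step: N7-C5 forms and C4-C5 breaks. That can be read straight from the reaction, `C[C@H]1[N:7](C)[C:4]1(C)[CH3:5]>>C[C@H]1[N+:7](C)([CH3:5])[C-:4]1C`. In the reactant `C[C@H]1[N:7](C)[C:4]1(C)[CH3:5]` the ring carbon C4 carries two methyl groups, and C5 is one of them. N7 is the ring nitrogen beside C4, and it already holds a methyl group of its own. In the product `C[C@H]1[N+:7](C)([CH3:5])[C-:4]1C` the methyl carbon C5 sits on N7. The nitrogen is then drawn with a formal positive charge, and C4 with a formal negative charge. The small ring of the molecule is drawn intact on both sides. At the saddle point the reacting atoms N7, C4 and C5 form a ring of three atoms.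

What has to be known about such a methyl shift? How high is the barrier, and where does the product lie against the reactant? And a further question for anyone who distrusts a lone figure: how much does the barrier move when the level of theory is changed while the geometries are kept?

An energy means nothing until its convention is fixed. Here barriers are counted from the minimum at the reactant end of the path; unless something else is named they are given in electronic energy, in the gas phase, at B3LYP-D3(BJ)/def2-SVP. The saddle point and the minima on both sides of it were optimised at B3LYP-D3(BJ)/def2-SVP, and every other level is a single point on those geometries.

How high is the climb at the level of the geometries? The calculation gives a barrier of 105.2 kcal/mol in electronic energy above the minimum at the reactant end of the path at B3LYP-D3(BJ)/def2-SVP in the gas phase. Where does the charge-separated product end up? For that the calculation gives a reaction energy of 57.0 kcal/mol in electronic energy between the minima at the two ends of the path at B3LYP-D3(BJ)/def2-SVP in the gas phase.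

Now the same functional with the dispersion term left out. The calculation gives a barrier of 105.7 kcal/mol in electronic energy above the minimum at the reactant end of the path at B3LYP/def2-SVP//B3LYP-D3(BJ)/def2-SVP in the gas phase, with a reaction energy of 57.9 kcal/mol in electronic energy between the minima at the two ends of the path at B3LYP/def2-SVP//B3LYP-D3(BJ)/def2-SVP in the gas phase. As for the shift, going from B3LYP-D3(BJ)/def2-SVP to B3LYP/def2-SVP//B3LYP-D3(BJ)/def2-SVP, in electronic energy in the gas phase, moves the barrier, counted from the minimum at the reactant end of the path, by 0.6 kcal/mol, which counts as about the same.

What does another functional with another basis set make of these geometries? The calculation gives a barrier of 107.2 kcal/mol in electronic energy above the minimum at the reactant end of the path at M06-2X/def2-TZVP//B3LYP-D3(BJ)/def2-SVP in the gas phase. Beside it stands a reaction energy of 56.1 kcal/mol in electronic energy between the minima at the two ends of the path at M06-2X/def2-TZVP//B3LYP-D3(BJ)/def2-SVP in the gas phase. Against the level of the geometries, going from B3LYP-D3(BJ)/def2-SVP to M06-2X/def2-TZVP//B3LYP-D3(BJ)/def2-SVP, in electronic energy in the gas phase, raises the barrier, counted from the minimum at the reactant end of the path, by 2.1 kcal/mol.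

One functional remains, on that same basis set. The calculation gives a barrier of 105.6 kcal/mol in electronic energy above the minimum at the reactant end of the path at ωB97M-V/def2-TZVP//B3LYP-D3(BJ)/def2-SVP in the gas phase, with a reaction energy of 56.2 kcal/mol in electronic energy between the minima at the two ends of the path at ωB97M-V/def2-TZVP//B3LYP-D3(BJ)/def2-SVP in the gas phase. As for this shift, going from B3LYP-D3(BJ)/def2-SVP to ωB97M-V/def2-TZVP//B3LYP-D3(BJ)/def2-SVP, in electronic energy in the gas phase, moves the barrier, counted from the minimum at the reactant end of the path, by 0.4 kcal/mol, which counts as about the same.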